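The forecaster could see the two drawn reactants, the drawn product and the list of bonds that change; it could see neither an energy nor a distance nor a bond order. The reaction is `O[CH:9]=[CH2:4].C1[NH:7][CH:5]1[OH:3]>>O[CH:9]([CH3:4])[NH:7]C[CH:5]=[O:3]`, and partner A is `[OH:3][CH:5]1C[NH:7]1`, which bears O3, C5, N7 and H3, and partner B is `[CH2:4]=[CH:9]O`, which bears C4 and C9. Read off the structures, partner A is a three-membered ring of two carbons and one nitrogen, with a hydroxyl group on the ring carbon C5. Partner B is a carbon-carbon double bond with a hydroxyl group on C9 and a methylene end at C4. In the product the ring is open. C4-H3 forms and C9-N7 forms, while O3-H3 breaks and N7-C5 breaks. C5-O3 rises to a double bond, and C9-C4 drops to a single bond. The six reacting atoms stand in one ring at the transition state.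

From this the forecaster reasoned toward a barrier by weighing two sets of influences. It reasoned that opening the small ring should pull the barrier down. It also thought that the nitrogen would be pushed out of C5 as O3 took on carbonyl character, and that this should add a driving force. Against that, the forecaster judged that C9 would be a poor place for the nitrogen to attack, so that this addition should be the harder part. The forecaster also assumed that moving a proton from oxygen to carbon would be costly in itself. On the geometry, the forecaster pictured the proton roughly midway between O3 and C4, with C4-H3 expected to be still stretched. C9-N7 was expected to be still long, since the forecaster thought that the carbon-nitrogen bond would form later than the proton moves. Weighing an expected release of energy against the demanding proton transfer, the forecaster concluded that the transition state should be central.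

The proton comes up for inspection at the start of the calculated geometry. The calculation gives O3-H3 measuring 0.97 Å at the reactant end of the path, and at the saddle point it gives O3-H3 measuring 1.44 Å at the transition state. On the carbon side the calculation gives C4-H3 measuring 1.23 Å, against C4-H3 measuring 1.10 Å at the product end of the path. On this length, the blind forecast of 1.40 Å for C4-H3 at the transition state came out 0.17 Å too long.

The heavy atoms are the next question. For the ring bond the calculation gives N7-C5 measuring 1.46 Å at the reactant end of the path and N7-C5 measuring 1.84 Å at the transition state. For the new bond to nitrogen it gives C9-N7 measuring 2.44 Å, to be set beside C9-N7 measuring 1.45 Å at the product end of the path. On this length, the blind forecast of 2.05 Å for C9-N7 at the transition state came out 0.39 Å too short.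

How far each bond has come is a matter of bond orders, and a convention is needed: by bond order is meant the Wiberg bond order in the IAO basis, by charge the IAO charge, at B3LYP-D3(BJ)/def2-SVP. On the proton's two bonds, O3-H3 stands at 68% of its change in bond order at the transition state, and C4-H3 stands at 63% of its change in bond order. On the two bonds to nitrogen, N7-C5 stands at 44% of its change in bond order, and C9-N7 stands at 23% of its change in bond order. As for the sequence, along the path C9-N7 lags behind C4-H3, and the path runs in one stage. The two bonds that change order only are found as C5-O3 with a bond order of 1.41 at the transition state and C9-C4 with a bond order of 1.25. Over the whole set, the four forming and breaking bonds have made 50% of their change in bond order on average. On the position of the saddle point, the blind forecast that the transition state would be central holds: the transition state is central.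

There remain the energies, and here too a convention comes in: energies are given in electronic energy at ωB97M-V/def2-TZVP//B3LYP-D3(BJ)/def2-SVP in the gas phase, unless something else is named, and a barrier is counted from the complex of the two partners. For the overall change the calculation gives a reaction energy in electronic energy between the minima at the two ends of the path at ωB97M-V/def2-TZVP//B3LYP-D3(BJ)/def2-SVP in the gas phase that comes to -40.1 kcal/mol. For the climb it gives a barrier of 47.8 kcal/mol in electronic energy above the complex of the two partners at ωB97M-V/def2-TZVP//B3LYP-D3(BJ)/def2-SVP in the gas phase. On the barrier, the blind forecast of 32.0 kcal/mol for the barrier in electronic energy above the complex of the two partners at ωB97M-V/def2-TZVP//B3LYP-D3(BJ)/def2-SVP in the gas phase came out 15.8 kcal/mol too low.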